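In `Clc1ccc[n:5]c1` the ring nitrogen N5 carries no substituent, and each of its two ring neighbours is a carbon bearing one hydrogen. One of those neighbours links N5 to the ring carbon that bears the chlorine.

What stands across from N5? The dioxirane `[CH2:8]1[O:7][O:3]1` is a three-membered ring. Its atoms are the methylene carbon C8 and the oxygens O7 and O3, and each of the oxygens is bonded to C8 and to the other oxygen.

What stands on the product side? The chloropyridine ring appears as `Clc1ccc[n+:5]([O-:7])c1`, and the atoms left over from the dioxirane make formaldehyde, `[CH2:8]=[O:3]`.

As drawn, from left to right, this step is an oxidation of a pyridine at nitrogen to its N-oxide by a dioxirane.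

Which bonds are new, and which are gone? N5-O7 forms, joining the ring nitrogen to an oxygen of the dioxirane. O7-O3 breaks, and O7-C8 breaks as well, and O7 passes from its two ring partners to N5. O3-C8 rises to a double bond.

What formal charges does the drawing carry? Both reactants and formaldehyde carry none. In the product, N5 bears a formal positive charge and O7 a formal negative charge, and O7 is bonded to N5 alone.

The comparison is of electronic energies in the gas phase; both levels are run on one set of geometries, from B3LYP-D3(BJ)/def2-SVP; reaction energies are differences between the separate, relaxed molecules of the two sides.

This step's reaction energy is -33.2 kcal/mol at B3LYP-D3(BJ)/def2-SVP and -26.1 kcal/mol at ωB97M-V/def2-TZVP: a shift of +7.1 kcal/mol.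

Among the 36 steps counted for this class, the median shift is +6.8 kcal/mol, with eight of ten between +6.2 kcal/mol and +7.7 kcal/mol; among those counted, this step lies inside that span.

On a further step of the class, the reaction energy at ωB97M-V/def2-TZVP is estimated as the one at B3LYP-D3(BJ)/def2-SVP plus 6.8 kcal/mol, allowing 0.9 kcal/mol, that span's farthest reach from its median; what the margin covers is the shift's spread among the counted steps, not the error of either level.

This step by the rule: -33.2 kcal/mol plus 6.8 kcal/mol comes to -26.4 kcal/mol; the value computed at ωB97M-V/def2-TZVP is -26.1 kcal/mol; the two values lie 0.3 kcal/mol apart, inside the margin; taken over unchanged, the value at B3LYP-D3(BJ)/def2-SVP would lie 7.1 kcal/mol from the one at ωB97M-V/def2-TZVP.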